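Question: for the step `CC(C)(C)Oc1ccc(-[c:5]2[n:4][s:1][c:3](=O)[o:2]2)cc1>>CC(C)(C)Oc1ccc([C:5]#[N+:4][S-:1])cc1.O=[C:3]=[O:2]`, which bonds change, how high is the barrier, and what does the transition state look like?

The forecaster's first thought on seeing these structures was that the five-membered ring would fall apart into two closed-shell pieces. The step drawn here, read from left to right, is a loss of carbon dioxide from a 1,3,4-oxathiazol-2-one to a nitrile sulfide. The ring as drawn holds S1, C3, O2, C5 and N4. C3 carries the exocyclic oxygen, and C5 carries the aryl ring with its para tert-butoxy group. Carbon dioxide leaves with C3 and O2, and C5, N4 and S1 stay on the aryl group. C5-O2 and S1-C3 break in this step.

The forecaster reasoned that only the gain of carbon dioxide would pay for the two broken bonds, since no bond would form between the fragments. It expected a barrier that would call for sustained heating. The forecaster thought that the para tert-butoxy group would trim that barrier slightly. Turning to the lengths, the forecaster judged S1-C3 to be the weaker and longer of the two ring bonds, and it expected S1-C3 to be the more stretched one at the saddle point. The forecaster reasoned that the para alkoxy group would help the cleavage of C5-O2 through the aryl ring, but it still expected C5-O2 to end up the shorter of the two. The forecaster argued that a high-energy nitrile sulfide would make the step endothermic even with carbon dioxide formed. It concluded that the transition state of such a fragmentation would be late, with both breaking bonds extended.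

Now to the calculation. The path has a saddle point with a single imaginary frequency of 393i cm-1. For the energies, unless something else is named, an energy here is an electronic energy at ωB97M-V/def2-TZVP on geometries from B3LYP-D3(BJ)/def2-SVP in the gas phase, and a barrier is counted from the minimum at the reactant end of the path. The step comes out with a reaction energy of 17.0 kcal/mol in electronic energy between the minima at the two ends of the path at ωB97M-V/def2-TZVP//B3LYP-D3(BJ)/def2-SVP in the gas phase. The computed climb is a 39.9 kcal/mol barrier in electronic energy above the minimum at the reactant end of the path at ωB97M-V/def2-TZVP//B3LYP-D3(BJ)/def2-SVP in the gas phase. The blind forecast of 32.0 kcal/mol for the barrier in electronic energy above the minimum at the reactant end of the path at ωB97M-V/def2-TZVP//B3LYP-D3(BJ)/def2-SVP in the gas phase came out 7.9 kcal/mol too low.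

The geometry comes next. Take the carbon-oxygen ring bond, where the optimised structures have C5-O2 measuring 1.37 Å at the reactant end of the path and C5-O2 measuring 2.07 Å at the transition state. The forecast of 1.88 Å for C5-O2 came out 0.19 Å too short. The sulfur-carbon ring bond shows S1-C3 measuring 1.79 Å at the reactant end of the path and S1-C3 measuring 2.16 Å at the transition state. The forecast of 2.20 Å for S1-C3 came out 0.04 Å too long, which counts as a hit. The guess that S1-C3 would be the more stretched bond did not hold: it remains the longer of the two, but C5-O2 has lengthened more.

What remains is the state of the bonds and atoms along the way, and here bond orders are Wiberg bond orders in the IAO basis and charges are IAO charges, at B3LYP-D3(BJ)/def2-SVP. The sulfur atom carries a charge of 0.34 e on S1 at the reactant end of the path and then a charge of 0.11 e on S1 at the transition state. The ring oxygen carries a charge of -0.30 e on O2 at the reactant end of the path and then a charge of -0.44 e on O2 at the transition state. Inside the two pieces that are taking shape, the saddle point has a C5-N4 bond order of 2.22 and a C3-O2 bond order of 1.54. The bond order of S1-C3 at the transition state, 0.55, is larger than that of C5-O2, 0.26. The motion across the saddle point divides between the two ring bonds as well: of the stretching of the two breaking bonds in the imaginary mode, C5-O2 makes up 62%. As for the timing, along the path the bonds change in one stage, and along the path S1-C3 lags behind C5-O2. The pair runs with a synchronicity of 0.78 at the transition state. Bond by bond, C5-O2 has made 75% of its change in bond order at the transition state, and S1-C3 has made 47% of its change in bond order. On average the two breaking bonds stand at 61% of their change in bond order. The blind forecast that the transition state would be late holds: this is a late transition state.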